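I start with the drawing: `C[N:7](C)[C:3][CH2:5]Oc1ccccc1>>C[N:7](C)/[CH:3]=[CH:5]/Oc1ccccc1`. C3 carries N7, and N7 carries two methyl groups. As drawn, C3 has two bonds, one to N7 and one to C5, and it has no hydrogen. C5 sits next to C3. C5 carries H5, a second hydrogen and the oxygen of the phenoxy group. As drawn, from left to right, this step is a 1,2-shift of hydrogen in a singlet carbene.

Now the bonds. H5-C3 forms. H5-C5 breaks. C5-C3 rises to a double bond. The phenyl ring is drawn alike on both sides of the arrow. The oxygen stays on C5, and N7 stays on C3.

That gives me my questions. Does H5 move in one continuous passage, or is there a stop on the way? How long are the two bonds to H5 at the transition state? Has either one come further than the other? What happens to N7-C3, which is drawn single on both sides? Which way does charge run as H5 crosses from C5 to C3?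

I take the transition state now. It has a single imaginary frequency of 1328i cm-1, and the path runs in one stage. The lengths come next. H5-C5 at the transition state, 1.38 Å, is longer than H5-C3, 1.31 Å. For the bond that breaks, I note H5-C5 at 1.11 Å at the reactant end of the path. For the bond that forms, I note H5-C3 at 1.09 Å at the product end of the path.

I turn to bond orders now. The charges are IAO charges and the bond orders are of Wiberg's kind, in the IAO basis, at B3LYP-D3(BJ)/def2-SVP. For the two bonds to H5, I read a bond order of 0.47 for H5-C3 at the transition state and a bond order of 0.42 for H5-C5. How far has each one come? H5-C3 has made 49% of its change in bond order, and H5-C5 has made 54% of its change in bond order. H5-C5 and H5-C3 are about equally far along at the transition state. The two forming and breaking bonds have made 52% of their change in bond order on average at the transition state, and this is a central transition state.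

Now C5-C3 and N7-C3. Here I read a bond order of 1.36 for C5-C3 at the transition state and a bond order of 1.28 for N7-C3.

Charge is the open point left. For the moving hydrogen I find H5 with a charge of 0.11 e at the reactant end of the path and H5 with a charge of 0.19 e at the transition state. The carbon it leaves has C5 with a charge of -0.06 e at the reactant end of the path and C5 with a charge of 0.04 e at the transition state. The carbon it reaches has C3 with a charge of -0.20 e at the reactant end of the path and C3 with a charge of -0.28 e at the transition state.

That leaves the energy. The level is PBE0-D3(BJ)/def2-SVP//B3LYP-D3(BJ)/def2-SVP in the gas phase and the energies are given in electronic energy, unless something else is named; a barrier is counted from the minimum at the reactant end of the path. How high is the climb? The calculation gives a barrier of 28.7 kcal/mol in electronic energy above the minimum at the reactant end of the path at PBE0-D3(BJ)/def2-SVP//B3LYP-D3(BJ)/def2-SVP in the gas phase. And where does the step end? It closes with a reaction energy in electronic energy between the minima at the two ends of the path at PBE0-D3(BJ)/def2-SVP//B3LYP-D3(BJ)/def2-SVP in the gas phase that comes to -35.4 kcal/mol.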